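`CO[c:1]1[cH:5][cH:7]o[cH:9]1.C1CC1[CH:8]=[O:4]>>CO[C:1]1=[CH:5][C@H:7]2O[C@@H:9]1[C@H:8](C1CC1)[O:4]2`

As drawn, a furan bearing a methoxy group meets an aldehyde bearing a cyclopropyl ring. Two bonds form, C9-C8 and C7-O4, and the product is a bicycle with two oxygen bridges. The reacting atoms close a ring of six atoms at the transition state, in the exo shape.

In the calculation, where the path begins, the two partners lie side by side in one complex.

In e, and in the order reactant end of the path, transition state, product end, the labelled atoms bear these IAO charges, at B3LYP-D3(BJ)/def2-SVP: C9 -0.05, 0.02, 0.06; C1 0.14, 0.22, 0.19; C5 -0.26, -0.26, -0.30; C7 0.04, 0.18, 0.27; C8 0.27, 0.14, 0.08; O4 -0.39, -0.52, -0.42.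

O4 is the oxygen of the aldehyde group, drawn with a double bond to C8 and in the product with single bonds to C8 and C7. The computed charges show that of the three places it is at the transition state that O4 is most negative: by 0.13 e against the reactant end of the path, by 0.10 e against the product end.

C8 is the aldehyde carbon, which carries the cyclopropyl ring next to O4. For this pair of atoms, on the way to the transition state O4 and C8 have become more negative by 0.13 e and 0.13 e: the two largest such shifts among the labelled atoms.

C7 is a ring carbon of the furan next to the ring oxygen, on the side away from the methoxy group. On the furan, on the way to the transition state C7 has become more positive by 0.14 e: the largest such shift among the labelled atoms.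

Once more in the order reactant end of the path, transition state, product end, the bonds that change have these Wiberg orders (IAO basis, at B3LYP-D3(BJ)/def2-SVP): C9-C8 0.01, 0.61, 0.94; C7-O4 0.00, 0.34, 0.91; C1-C5 1.22, 1.48, 1.74; C9-C1 1.54, 1.13, 0.97; C5-C7 1.60, 1.28, 0.98; C8-O4 1.88, 1.33, 0.95.

C9-C8 joins the furan carbon beside the methoxy-bearing carbon to the aldehyde carbon, and C7-O4 joins the other carbon beside the ring oxygen to the aldehyde oxygen. Of these new bonds, among the bonds that form or break the one furthest along at the transition state is C9-C8, which forms, at 65% of its change in bond order; the one least far along is C7-O4, which forms, at 37%.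

Added up over the changing bonds that end at one atom, the Wiberg orders at the reactant end of the path, at the transition state and at the product end come to: O4 (C7-O4 and C8-O4): 1.88, 1.67, 1.86, lowest at the transition state; C8 (C9-C8 and C8-O4): 1.89, 1.94, 1.89, the same within 0.10 at all three; C7 (C7-O4 and C5-C7): 1.60, 1.62, 1.89, at the transition state neither lowest nor highest by as much as 0.10.

Lowest at the transition state, by 0.10 or more against both ends, in 95, neither lowest nor highest by that much in 5, highest in 0: that is how the sum of the orders of an atom's changing bonds stands in every 100 labelled atoms, in the steps computed for this set as this one was, that have two or more such bonds and are more negative at the transition state than at either end of the path; O4 is among the 95 with the lowest sum at the transition state.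

For the furan and the aldehyde to reach the ring of six atoms, the calculation finds a 22.7 kcal/mol barrier in electronic energy above the separated molecules at ωB97M-V/def2-TZVP//B3LYP-D3(BJ)/def2-SVP in the gas phase.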